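Which groups sit on the reacting atoms of `COc1ccccc1[C:3]1=[C:6](C)[CH2:2][S@:9](=O)[O:1][CH2:7]1>>COc1ccccc1[C:3]([C:6](C)=[CH2:2])=[CH2:7].O=[S:9]=[O:1]`? C3 carries an ortho-methoxyphenyl group and C6 carries a methyl group, and these two carbons share the one carbon-carbon double bond of the ring.

As drawn, from left to right, this step is a retro-hetero-Diels-Alder loss of sulfur dioxide from a sultine to a diene.

How is the ring of the reactant built? It has six members: C3, C6, C2, S9, O1 and C7. C2 and C7 are methylene carbons, each with two hydrogens. C2 joins C6 to S9, and C7 joins C3 to O1. S9 stands between C2 and O1, bears a doubly bonded oxygen that carries no label, and is a stereocentre as drawn.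

Which bonds are lost? Two bonds break: C2-S9 and C7-O1. Both lie in the ring, and with both gone the ring parts into a fragment of four carbons and a fragment of one sulfur and two oxygens.

Which of the remaining bonds change their order? C2-C6 rises to a double bond, and C3-C7 rises to a double bond. C6-C3 drops to a single bond. O1-S9 rises to a double bond.

What is new in the products? The diene `[CH2:2]=[C:6](C)[C:3](=[CH2:7])c1ccccc1OC` has methylene ends at C2 and C7, with the methyl group still on C6 and the aryl group still on C3. The other product, `O=[S:9]=[O:1]`, has S9 doubly bonded to both oxygens and is no stereocentre.

What do the reacting atoms form at the saddle point? There, C2, C6, C3, C7, O1 and S9 form a ring of six atoms, and the shape is endo.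

On geometries from B3LYP-D3(BJ)/def2-SVP throughout: electronic energies in the gas phase, with barriers from the reactant at its lowest located minimum.

From B3LYP/def2-SVP to B3LYP-D3(BJ)/def2-SVP this step's barrier goes from 20.7 kcal/mol to 18.8 kcal/mol: by -1.9 kcal/mol. Over 105 steps of the class, computed alike, that change has a median of -0.6 kcal/mol; its middle eight tenths run from -2.0 kcal/mol to +0.1 kcal/mol: this step lies inside that span. What to allow for on a next step of this class computed alike: 1.4 kcal/mol around the barrier at B3LYP/def2-SVP with the class's median added, as in eight of ten or more of these steps. For this step too the sum came within the allowance: 20.1 kcal/mol, 1.3 kcal/mol from its barrier at B3LYP-D3(BJ)/def2-SVP; with nothing added the two barriers lie 1.9 kcal/mol apart; this step is one of the 105 steps counted.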